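Which bonds have to be made and broken between the labelled atoms in `[N-:5]=[N+:6]=[O:3].c1cc(C[C:9]#[CH:1])co1>>c1cc(C[c:9]2[o:3][n:6][n:5][cH:1]2)co1`, and what stands on each side of the step? The step drawn here, read from left to right, is a 1,3-dipolar cycloaddition of nitrous oxide to an alkyne. Two bonds form, O3-C9 and N5-C1, and both are new on the product side. No bond between labelled atoms is gone outright: the triple bond C9-C1 and the double bonds O3-N6 and N6-N5 of the left side are ring bonds of the product. On the left, nitrous oxide is a chain of three atoms with N6 in the middle, N5 at one end and O3 at the other; as drawn, N5 bears a formal negative charge, N6 a formal positive charge, and O3 none. The other reactant is a terminal alkyne: C1 carries one hydrogen, and C9 carries a methylene group that joins it to a beta carbon of a furan ring. On the right stands one neutral molecule. Its new ring has five members, in the sequence C9, O3, N6, N5, C1. Of these five, only C9 and C1 bear anything outside the ring, and the methylene group links C9 to the furan. The geometries come from B3LYP-D3(BJ)/def2-SVP and stay the same at both levels; a reaction energy is the difference between the separate, relaxed molecules of the two sides; the energies are electronic, in the gas phase. The reaction energy of this step is -47.3 kcal/mol at B3LYP-D3(BJ)/def2-SVP, -41.9 kcal/mol at B3LYP-D3(BJ)/def2-TZVP: the reaction energy shifts by +5.4 kcal/mol. Among the 119 steps counted for this class, shifts run from +5.3 kcal/mol to +6.3 kcal/mol in eight cases of ten, with a median of +5.8 kcal/mol; this step is among those counted and lies inside that span. On a further step of the class, add 5.8 kcal/mol to its reaction energy at B3LYP-D3(BJ)/def2-SVP to estimate the one at B3LYP-D3(BJ)/def2-TZVP, with a margin of 0.5 kcal/mol, that span's farthest reach from its median; such a margin covers the move from one level to the other and says nothing of the error left at the second. For this step the rule yields -47.3 kcal/mol plus 5.8 kcal/mol, that is -41.5 kcal/mol, against -41.9 kcal/mol at B3LYP-D3(BJ)/def2-TZVP; the two values lie 0.4 kcal/mol apart, inside the margin; if the 5.8 kcal/mol is left out, the gap comes to 5.4 kcal/mol.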